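In `Fc1cccc([C:6]#[N+:7][O-:9])c1.CC(=O)[C:3]#[CH:5]>>CC(=O)[c:3]1[o:9][n:7][c:6](-c2cccc(F)c2)[cH:5]1` the bonds to be made are C6-C5 and O9-C3, each joining an atom of one molecule to an atom of the other. The step drawn here, read from left to right, is a 1,3-dipolar cycloaddition of a nitrile oxide to an alkyne. The molecule `[O-:9][N+:7]#[C:6]c1cccc(F)c1` is a nitrile oxide whose three-atom unit runs from C6 through N7 to O9, with a triple bond C6-N7, a formal plus charge on N7 and a formal minus charge on O9. C6 carries a benzene ring, and that ring has a fluorine meta to C6. The molecule `[CH:5]#[C:3]C(C)=O` is a terminal alkyne with the triple bond C5-C3: C5 is the end carbon and bears one hydrogen, while C3 bears an acetyl group, its carbonyl carbon bonded directly to C3. The new bonds tie the two ends of the three-atom unit to the two alkyne carbons, C6 to the hydrogen-bearing end and O9 to the acetyl-bearing end. The product `CC(=O)[c:3]1[cH:5][c:6](-c2cccc(F)c2)[n:7][o:9]1` has a five-membered ring running O9, N7, C6, C5, C3 and back to O9, an isoxazole with no formal charges. In that ring the acetyl group stands on C3, next to the ring oxygen O9, and the fluorophenyl group stands on C6, next to the ring nitrogen N7, with the hydrogen-bearing C5 between C6 and C3. C6-N7 and C5-C3, triple bonds on the left of the drawing, are ring bonds on the right. Barriers are heights above the separated molecules; every barrier here is an electronic energy at B3LYP-D3(BJ)/def2-SVP; the geometries are those optimised in the gas phase, and a solvent model enters by single-point energies on them. This step's barrier is 7.2 kcal/mol in the gas phase and 8.0 kcal/mol in a conductor-like polarizable continuum model of toluene, and the shift is +0.8 kcal/mol. Taking the 285 counted steps of the class together, a median shift of +1.1 kcal/mol is found, and a span of +0.6 kcal/mol to +1.6 kcal/mol for eight of ten; this step is one of the counted; it lies within that span. Where a further step of this class comes in, add 1.1 kcal/mol to the value in the gas phase, and the result estimates that step's barrier in the conductor-like model of toluene; that estimate has a margin of 0.5 kcal/mol (so far does the span reach from its median); that margin is on the change of medium alone. Worked through for this step, 7.2 kcal/mol plus 1.1 kcal/mol equals 8.3 kcal/mol; in the conductor-like model of toluene the calculation finds 8.0 kcal/mol; the gap, 0.3 kcal/mol, lies inside the margin; the barrier in the gas phase, left as it is, lies 0.8 kcal/mol from the value computed in the conductor-like model of toluene.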